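At the reactant end of the path stands the ether `C#CCOC(C)(C)C#C`, written with labels as `C#C[C:5](C)([O:7][CH2:9][C:4]#C)[CH3:8]`. The oxygen O7 joins two carbon atoms. One is C5, a carbon without hydrogen that carries an ethynyl group, a methyl group and the methyl carbon C8. The other is the methylene carbon C9, which is bonded to the alkyne carbon C4. One hydrogen of C8 is named H8. The products are the enyne `C#CC(=C)C`, formaldehyde `C=O` and acetylene `C#C`, so the ether falls into three molecules in the same step.

The drawn structures tell which bonds are involved. C8-H8 breaks, and C4-H8 forms, so that the hydrogen passes from the methyl carbon to the alkyne carbon. C5-O7 breaks, which frees the oxygen from the carbon without hydrogen. C9-C4 breaks, which releases the two-carbon alkyne unit. C5-C8 rises to a double bond in the enyne, and C9-O7 rises to a double bond in formaldehyde. The atoms H8, C8, C5, O7, C9 and C4 follow one another in a closed chain, and at the transition state the reacting atoms form a ring of six atoms.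

Three questions are open. Where on the path does the transition state lie? How high is it? Do the bond changes come in company or in sequence?

Two conventions are needed for what comes next: by bond order is meant the Wiberg bond order in the IAO basis, by charge the IAO charge, and barriers are counted from the minimum at the reactant end of the path; unless something else is named they are given in electronic energy, in the gas phase, at B3LYP-D3(BJ)/def2-SVP.

The place to look at the start of the stretch is the gap between H8 and C4, beside the three bonds that are to be given up. 1% into the stretch of the path in which the bonds change, the electronic energy at B3LYP-D3(BJ)/def2-SVP in the gas phase stands at 20.9 kcal/mol above the minimum at the reactant end of the path; C4-H8 is 1.93 Å long (bond order 0.04), C8-H8 is 1.09 Å long (0.91), C5-O7 is 1.62 Å long (0.83), C9-C4 is 1.50 Å long (1.02).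

The next thing to ask about is the top of the path. In the calculation, the transition state comes at 52% of the stretch of the path in which the bonds change, and judged by how far the bond changes have come, the transition state is late. At that place the hydrogen stands between its two carbon atoms, and the lengths around the ring are these: 52% into the stretch of the path in which the bonds change, the electronic energy at B3LYP-D3(BJ)/def2-SVP in the gas phase stands at 74.4 kcal/mol above the minimum at the reactant end of the path; C4-H8 is 1.26 Å long (bond order 0.55), C8-H8 is 1.46 Å long (0.34), C5-O7 is 2.09 Å long (0.28), C9-C4 is 1.85 Å long (0.54). The climb to the saddle point comes out as a barrier of 74.4 kcal/mol in electronic energy above the minimum at the reactant end of the path at B3LYP-D3(BJ)/def2-SVP in the gas phase. A single-point energy on the same geometry yields a barrier of 85.3 kcal/mol in electronic energy above the minimum at the reactant end of the path at ωB97M-V/def2-TZVP//B3LYP-D3(BJ)/def2-SVP in the gas phase.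

How many stages does the path have? The computed profile settles this: the path has a single stage. As for the company that the bonds keep, along the path C8-H8 and C9-C4 change together.

What remains is the product end, where the three fragments are to be looked at: the distance of O7 from C5, the distance of C4 from C9, and the hold of C4 on the hydrogen. 98% into the stretch of the path in which the bonds change, the electronic energy at B3LYP-D3(BJ)/def2-SVP in the gas phase stands at 48.6 kcal/mol above the minimum at the reactant end of the path; C4-H8 is 1.08 Å long (bond order 0.87), C8-H8 is 1.88 Å long (0.05), C5-O7 is 2.40 Å long (0.03), C9-C4 is 2.37 Å long (0.07).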